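Which bonds change in `Clc1cccc(/[N:1]=[CH:2]/[CH:3]=[N+:5]=[N-:9])c1>>Clc1cccc(-[n:1]2[n:9][n:5][cH:3][cH:2]2)c1`, and what sits at the reacting atoms?

As drawn, from left to right, this step is a ring closure of an alpha-diazoimine to a 1,2,3-triazole.

One bond has to be made, N1-N9, and the drawing marks no bond as broken. N1-C2 and C3-N5 drop to single bonds, and C2-C3 rises to a double bond. In the reactant, N1 is the imine nitrogen: it is double-bonded to C2 and carries a benzene ring with a chlorine meta to N1. C2 and C3 each carry one hydrogen. C3 is the carbon of the diazo group, in which N5 is the central nitrogen with the formal positive charge and N9 is the terminal nitrogen with the formal negative charge. The new N1-N9 bond joins the two ends of the chain N1, C2, C3, N5, N9, and the product is a neutral ring of five atoms. Its three nitrogens stand in a row, N1, N9, N5, and the chlorophenyl group is on N1, next to C2.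

As its zero a barrier has the reactant at its lowest located minimum; the structures are the gas-phase ones throughout, and a solvent model is laid on them in single-point calculations; barriers are told in electronic energy, at B3LYP-D3(BJ)/def2-SVP.

In a conductor-like polarizable continuum model of acetonitrile this step's barrier is 8.5 kcal/mol; in the SMD (solvation model based on density) continuum model of acetonitrile it is 7.8 kcal/mol, a shift of -0.7 kcal/mol with the change of model.

Across the 92 steps counted in this class, the shift of the barrier has -0.6 kcal/mol as its median and -0.7 kcal/mol to -0.4 kcal/mol as the span of eight in ten; this step belongs to those counted and lies at the lower edge of that span.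

With a further step of the class in view, the barrier in the SMD model of acetonitrile is estimated as the one in the conductor-like model of acetonitrile less 0.6 kcal/mol, plus or minus 0.2 kcal/mol, the farthest that the span runs from its median; the margin takes up the spread of the shift: how near a continuum model comes to a real solvent is another matter.

Worked through for this step, 8.5 kcal/mol less 0.6 kcal/mol equals 7.9 kcal/mol; computed in the SMD model of acetonitrile, the barrier is 7.8 kcal/mol; the gap, 0.1 kcal/mol, lies inside the margin; with nothing taken off the gap would be 0.7 kcal/mol.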